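`COC[C:8]#[N+:4][N-:5][C:1](C)=[O:3]`

The bonds in question, C8-O3, N5-C1, C8-N4 and C1-O3, all stand in the labelled drawing `COC[C:8]#[N+:4][N-:5][C:1](C)=[O:3]>>COC[c:8]1[n:4][n:5][c:1](C)[o:3]1`. The step drawn here, read from left to right, is a ring closure of an N-acyl nitrile imine to a 1,3,4-oxadiazole.

The reactant `COC[C:8]#[N+:4][N-:5][C:1](C)=[O:3]` is an open chain. Reading it from the left, a methoxy group hangs on a methylene carbon, and that methylene is attached to C8. C8 is triply bonded to N4, which carries a formal positive charge. N4 is joined to N5, which carries a formal negative charge. N5 is bonded to C1, the carbon of an acetyl group: C1 holds a methyl group and is doubly bonded to O3. The stretch from C8 to O3 counts five atoms, with C8 at one end and O3 at the other.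

One bond has to be made: C8-O3 forms, joining the two ends of that stretch. No bond has to be broken as drawn, and no atom enters or leaves, since both structures hold the same atoms. The other three changes are changes of bond order. C1-O3 drops to a single bond. N5-C1 gains double-bond character. C8-N4 gives up its triple bond and becomes a bond of the ring. The methoxymethyl group on C8 and the methyl group on C1 take part in none of these changes.

What is new in the product `COC[c:8]1[n:4][n:5][c:1](C)[o:3]1` is a five-membered ring, closed by the C8-O3 bond, in which O3 bridges C8 and C1 and neither N4 nor N5 carries a formal charge.

Both barriers count from the reactant at its lowest located minimum, at B3LYP-D3(BJ)/def2-SVP in the gas phase, with geometries and harmonic frequencies of that level; in this class one molecule passes through the saddle point. Vibrations keep half a quantum each even at absolute zero: the zero-point energy; its change on the way to the saddle point goes into the barrier. The barrier goes from 6.7 kcal/mol in electronic energy to 6.2 kcal/mol with zero-point energy: by -0.5 kcal/mol. Four in five of 97 counted reactions of the class show a correction from -0.5 kcal/mol to -0.3 kcal/mol, median -0.4 kcal/mol. Taking 0.4 kcal/mol off the electronic barrier of each of these reactions gave the one with zero-point energy to within 0.1 kcal/mol in at least four cases in five: the margin to keep. For this reaction the median correction gives 6.3 kcal/mol, the computed barrier 6.2 kcal/mol: a gap of 0.1 kcal/mol, inside the margin.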